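What is the barrier of this step, if one and the same saddle point can be quoted as several numbers?

Look first at the drawing: `FC(F)[CH2:4][OH:6].CC[N:1]=[C:5](C)C>>FC(F)[CH:4]=[O:6].CC[NH:1][CH:5](C)C`. C4 carries a difluoromethyl group, the hydroxyl oxygen O6 with H6, and H4. C5 of the imine carries two methyl groups, and N1 carries an ethyl group. The bonds H4-C4 and O6-H6 break, while H4-C5 and H6-N1 form. C4-O6 rises to a double bond, and C5-N1 drops to a single bond.

The step drawn here, read from left to right, is an uncatalysed transfer of two hydrogens from an alcohol to an imine.

From these structures the forecaster reasoned that the bonds lost and gained should nearly balance in the parent process. It argued that the difluoromethyl group would destabilise the aldehyde carbonyl that forms. It reasoned that the two methyl groups on C5 would stabilise the imine double bond, so its reduction would return less energy. Both effects should push the step uphill. The forecaster thought that a neutral hydride transfer from C4 to C5 would need hard stretching of the donor bond with poor orbital overlap. It reasoned that the difluoromethyl group would make H4 a worse donor. The forecaster judged that the proton moving to N1 should help only in part.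

Fix the convention before any energy: unless something else is named, barriers are counted from the separated molecules and given in electronic energy, in the gas phase, at ωB97M-V/def2-TZVP//B3LYP-D3(BJ)/def2-SVP. On that footing the calculation places the saddle point at a barrier of 25.0 kcal/mol at ωB97M-V/def2-TZVP//B3LYP-D3(BJ)/def2-SVP in the gas phase, in electronic energy, above the separated molecules.

The blind forecast of 40.0 kcal/mol for the barrier in electronic energy above the separated molecules at ωB97M-V/def2-TZVP//B3LYP-D3(BJ)/def2-SVP in the gas phase turned out 15.0 kcal/mol too high.

Now walk through the kinds of energy. Next comes a barrier of 24.5 kcal/mol at ωB97M-V/def2-TZVP//B3LYP-D3(BJ)/def2-SVP in the gas phase, in electronic energy with zero-point energy, above the separated molecules. Then we reach a barrier of 23.7 kcal/mol at ωB97M-V/def2-TZVP//B3LYP-D3(BJ)/def2-SVP in the gas phase, in enthalpy, above the separated molecules. The next kind brings a barrier of 37.7 kcal/mol at ωB97M-V/def2-TZVP//B3LYP-D3(BJ)/def2-SVP in the gas phase, in free energy (harmonic, 1 atm), above the separated molecules.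

The treatment of low modes after Grimme gives each vibration an entropy between that of a harmonic oscillator and that of a free rotor, the softer the vibration the closer to the rotor, while zero-point energy and enthalpy stay harmonic. With it the saddle point stands at a barrier of 38.2 kcal/mol at ωB97M-V/def2-TZVP//B3LYP-D3(BJ)/def2-SVP in the gas phase, in free energy (low modes after Grimme, 1 atm), above the separated molecules.

The standard state is the last choice here. The calculation has a barrier of 35.8 kcal/mol at ωB97M-V/def2-TZVP//B3LYP-D3(BJ)/def2-SVP in the gas phase, in free energy (harmonic, 1 M), above the separated molecules. Its partner value is a barrier of 36.3 kcal/mol at ωB97M-V/def2-TZVP//B3LYP-D3(BJ)/def2-SVP in the gas phase, in free energy (low modes after Grimme, 1 M), above the separated molecules.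

Then ask where the count starts. The two molecules also form a complex, and from it the calculation has a barrier of 36.6 kcal/mol at ωB97M-V/def2-TZVP//B3LYP-D3(BJ)/def2-SVP in the gas phase, in electronic energy, above the complex of the two partners. The same saddle point also carries a barrier of 37.1 kcal/mol at ωB97M-V/def2-TZVP//B3LYP-D3(BJ)/def2-SVP in the gas phase, in free energy (harmonic, 1 atm), above the complex of the two partners.

The two zeros lie apart: counted from the complex of the two partners the barrier in electronic energy at B3LYP-D3(BJ)/def2-SVP in the gas phase is 17.7 kcal/mol higher than counted from the separated molecules. The depth of the complex is no sharp number here: in a double-zeta basis close partners borrow each other's basis functions, and that lowers both the complex and the transition state by a few kcal/mol against the separated molecules.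

Last, see where the step leads. The path ends with a 13.6 kcal/mol reaction energy at ωB97M-V/def2-TZVP//B3LYP-D3(BJ)/def2-SVP in the gas phase, in electronic energy, between the minima at the two ends of the path. Beside it stands a 14.8 kcal/mol reaction energy at B3LYP-D3(BJ)/def2-SVP in the gas phase, in electronic energy, between the minima at the two ends of the path. The two sides differ by a 5.0 kcal/mol reaction energy at ωB97M-V/def2-TZVP//B3LYP-D3(BJ)/def2-SVP in the gas phase, in electronic energy, between the separate, relaxed molecules of the two sides.

The blind forecast of 5.0 kcal/mol for the reaction energy in electronic energy between the separate, relaxed molecules of the two sides at ωB97M-V/def2-TZVP//B3LYP-D3(BJ)/def2-SVP in the gas phase turned out exactly right, which counts as a hit.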